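`C[S@:4](=[O:8])[CH2:3][CH2:5]c1ccncc1`

H5-O8 forms. H5-C5 breaks. C3-S4 breaks. The reaction as drawn is `C[S@:4](=[O:8])[CH2:3][CH2:5]c1ccncc1>>C[S:4][OH:8].c1cc([CH:5]=[CH2:3])ccn1`. The step drawn here, read from left to right, is a sulfoxide syn elimination. On the left stands one molecule, `C[S@:4](=[O:8])[CH2:3][CH2:5]c1ccncc1`, a pyridine with a two-carbon side chain on the ring carbon opposite the nitrogen. C5 is the chain carbon bonded to the ring, and it carries two hydrogens, H5 among them. C3 is the next chain carbon, a methylene bonded to C5 and to S4. S4 is the sulfur of the sulfoxide: it carries a methyl group, C3 and the doubly bonded O8, and it is drawn as a stereocentre. On the right stand two separate molecules. One is `C[S:4][OH:8]`, methanesulfenic acid, in which S4 has two single bonds, one to a methyl group and one to O8, and O8 is a hydroxyl oxygen bearing the former H5. The other is `[CH2:3]=[CH:5]c1ccncc1`, the vinylpyridine. In it C5-C3 rises to a double bond, C5 carries one hydrogen, and C3 is the methylene end of the vinyl group. The energies are electronic, in the gas phase; each reaction energy is taken between the separate, relaxed molecules of the two sides; both levels are run on one set of geometries, from B3LYP-D3(BJ)/def2-SVP. This step's reaction energy reads 4.1 kcal/mol at B3LYP/def2-SVP and 11.0 kcal/mol at B3LYP-D3(BJ)/def2-SVP, a shift of +6.9 kcal/mol. In this class, with 87 steps counted, the same change of level shifts the reaction energy by +7.5 kcal/mol in the median, by +6.2 kcal/mol to +11.4 kcal/mol in eight of ten; among those counted, this step lies inside that span. For a further step of this class, add 7.5 kcal/mol to the value at B3LYP/def2-SVP, and the result estimates its reaction energy at B3LYP-D3(BJ)/def2-SVP, with a margin of 3.9 kcal/mol, as far as that span reaches from the median; the margin tells how well the one level can stand in for the other in this class, not how accurate either is. Applied to this step, the rule turns 4.1 kcal/mol into 11.6 kcal/mol (plus 7.5 kcal/mol); the value computed at B3LYP-D3(BJ)/def2-SVP is 11.0 kcal/mol, a gap of 0.6 kcal/mol, inside the margin. A basis as small as def2-SVP describes oxidised sulfur poorly. This step's reaction energy is better taken from ωB97M-V/def2-TZVP, which on the same geometries gives +18.2 kcal/mol.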